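Start with what the drawing itself settles, in `C[C:8]([O:5][CH2:2][C:9](c1ccc(Br)cc1)=[CH2:3])=[S:4]>>C[C:8](=[O:5])[S:4][CH2:3][C:9](c1ccc(Br)cc1)=[CH2:2]`: C8 carries a methyl group, a double bond to S4 and a single bond to O5; O5 leads to the methylene C2; C2 is joined to C9, which bears the bromophenyl group and a double bond to the methylene C3. As drawn, S4-C3 forms and O5-C2 breaks in the same step, C8-O5 rises to a double bond, S4-C8 drops to a single bond, C2-C9 gains double-bond character and C9-C3 drops to a single bond. The reacting atoms S4, C8, O5, C2, C9 and C3 form a ring of six atoms at the saddle point, in a chair. The step drawn here, read from left to right, is a concerted [3,3] rearrangement of an O-allylic thiono compound to the S-allylic thiolo compound.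

What could be argued from this alone? The forecaster reasoned that the exchange of double bonds should release energy because pi bonding to sulfur should be weak beside pi bonding to oxygen. It reasoned that conjugation of the alkene with the ring would cancel between the two sides. The forecaster expected a real cost for partly breaking a strong carbon-oxygen bond. It thought the soft sulfur would make the forming bond easy at long range. The forecaster reasoned that the aryl group on C9 would help a little.

Which number is meant by the barrier, though? Unless something else is named, an energy here is an electronic energy at ωB97M-V/def2-TZVP on geometries from B3LYP-D3(BJ)/def2-SVP in the gas phase, and a barrier is counted from the reactant at its lowest located minimum. The calculation finds a barrier in electronic energy above the reactant at its lowest located minimum at ωB97M-V/def2-TZVP//B3LYP-D3(BJ)/def2-SVP in the gas phase that comes to 32.6 kcal/mol. The blind forecast of 27.0 kcal/mol for the barrier in electronic energy above the reactant at its lowest located minimum at ωB97M-V/def2-TZVP//B3LYP-D3(BJ)/def2-SVP in the gas phase was 5.6 kcal/mol too low.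

Does the kind of energy matter? The next entry is a barrier in electronic energy with zero-point energy above the reactant at its lowest located minimum at ωB97M-V/def2-TZVP//B3LYP-D3(BJ)/def2-SVP in the gas phase that comes to 30.6 kcal/mol. Beside it stands a barrier in enthalpy above the reactant at its lowest located minimum at ωB97M-V/def2-TZVP//B3LYP-D3(BJ)/def2-SVP in the gas phase that comes to 30.5 kcal/mol. The free energy of activation is the difference in free energy between the transition state and the reactant. The harmonic treatment brings a barrier in free energy (harmonic, 1 atm) above the reactant at its lowest located minimum at ωB97M-V/def2-TZVP//B3LYP-D3(BJ)/def2-SVP in the gas phase that comes to 30.9 kcal/mol. What of the low modes? Here the answer is a barrier in free energy (low modes after Grimme, 1 atm) above the reactant at its lowest located minimum at ωB97M-V/def2-TZVP//B3LYP-D3(BJ)/def2-SVP in the gas phase that comes to 30.8 kcal/mol. The other standard state brings a barrier in free energy (harmonic, 1 M) above the reactant at its lowest located minimum at ωB97M-V/def2-TZVP//B3LYP-D3(BJ)/def2-SVP in the gas phase that comes to 30.9 kcal/mol. With the low modes treated as before, it brings a barrier in free energy (low modes after Grimme, 1 M) above the reactant at its lowest located minimum at ωB97M-V/def2-TZVP//B3LYP-D3(BJ)/def2-SVP in the gas phase that comes to 30.8 kcal/mol. The geometry's own level can be asked as well: going from electronic energy to free energy (harmonic, 1 atm) at B3LYP-D3(BJ)/def2-SVP in the gas phase lowers the barrier, counted from the reactant at its lowest located minimum, by 1.7 kcal/mol.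

Is the barrier tied to one functional? Keep the structures and change the method: with the saddle point and the minima on both sides kept as optimised at B3LYP-D3(BJ)/def2-SVP, the barrier in electronic energy above the reactant at its lowest located minimum in the gas phase comes to 29.0 kcal/mol at B3LYP-D3(BJ)/def2-SVP, 34.6 kcal/mol at M06-2X/6-31G(d), 31.9 kcal/mol at PBE0-D3(BJ)/def2-SVP, 35.1 kcal/mol at ωB97X-D/def2-SVP and 32.6 kcal/mol at ωB97M-V/def2-TZVP. Taken one at a time, in electronic energy in the gas phase, the change from B3LYP-D3(BJ)/def2-SVP to PBE0-D3(BJ)/def2-SVP//B3LYP-D3(BJ)/def2-SVP raises the barrier, counted from the reactant at its lowest located minimum, by 2.9 kcal/mol. Likewise, in electronic energy in the gas phase, the change from B3LYP-D3(BJ)/def2-SVP to M06-2X/6-31G(d)//B3LYP-D3(BJ)/def2-SVP raises the barrier, counted from the reactant at its lowest located minimum, by 5.6 kcal/mol. Third, in electronic energy in the gas phase, the change from B3LYP-D3(BJ)/def2-SVP to ωB97X-D/def2-SVP//B3LYP-D3(BJ)/def2-SVP raises the barrier, counted from the reactant at its lowest located minimum, by 6.1 kcal/mol.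

And a surrounding medium? Going from the gas phase to a conductor-like polarizable continuum model of toluene at B3LYP-D3(BJ)/def2-SVP, in electronic energy, lowers the barrier, counted from the reactant at its lowest located minimum, by 1.4 kcal/mol, and going from the gas phase to the SMD (solvation model based on density) continuum model of toluene at B3LYP-D3(BJ)/def2-SVP, in electronic energy, lowers the barrier, counted from the reactant at its lowest located minimum, by 1.2 kcal/mol. A second medium remains to be tried: going from the gas phase to a conductor-like polarizable continuum model of acetonitrile at B3LYP-D3(BJ)/def2-SVP, in electronic energy, lowers the barrier, counted from the reactant at its lowest located minimum, by 2.7 kcal/mol, and going from the gas phase to the SMD (solvation model based on density) continuum model of acetonitrile at B3LYP-D3(BJ)/def2-SVP, in electronic energy, lowers the barrier, counted from the reactant at its lowest located minimum, by 2.7 kcal/mol.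

Where does the step lead? The path ends with a reaction energy in electronic energy between the minima at the two ends of the path at ωB97M-V/def2-TZVP//B3LYP-D3(BJ)/def2-SVP in the gas phase that comes to -13.5 kcal/mol. The geometry's own level has a reaction energy in electronic energy between the minima at the two ends of the path at B3LYP-D3(BJ)/def2-SVP in the gas phase that comes to -11.7 kcal/mol. A last count yields a reaction energy in electronic energy between the separate, relaxed molecules of the two sides at ωB97M-V/def2-TZVP//B3LYP-D3(BJ)/def2-SVP in the gas phase that comes to -14.7 kcal/mol. The blind forecast of -17.0 kcal/mol for the reaction energy in electronic energy between the separate, relaxed molecules of the two sides at ωB97M-V/def2-TZVP//B3LYP-D3(BJ)/def2-SVP in the gas phase was 2.3 kcal/mol too low.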